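The reaction `CO[C:4]1=[C:6](C)[C@@:10]2(C)[CH:5]=[CH:9][C@@H:2]1[O:7][C:11]2=O>>CO[c:4]1[cH:2][cH:9][cH:5][c:10](C)[c:6]1C.O=[C:11]=[O:7]` has two bonds to break, C10-C11 and C2-O7, and none to form. The one starting molecule is a cyclic ester in which C10 and C2 are linked in three ways: through C6 and C4, which share a double bond; through C5 and C9, which share a double bond as well; and through the ester unit, where C11 is bound to C10, O7 is bound to C2, and C11 carries a carbonyl oxygen. C10 carries a methyl group. C6, its neighbour, carries another methyl group. C4 carries a methoxy group and stands next to C2, which bears a hydrogen. C5 and C9 each bear a hydrogen. The ester unit leaves as carbon dioxide, in which O7-C11 rises to a double bond. The other product is a benzene ring. It holds all the carbons of the two links that carried double bonds, along with C10 and C2, which get no new partner in place of C11 and O7.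

We have computed 47 reactions of this reaction's class ourselves and counted them into a card (a summary in numbers, counted over reactions of one class); as drawn, each of them is a retro-Diels-Alder loss of carbon dioxide from the bicyclic adduct of a 2-pyrone and an alkyne; all of them start from the adduct of 2-pyrone, or a 2-pyrone with one group at position 3, 4, 5 or 6, and a disubstituted alkyne; their size: 11 to 15 non-hydrogen atoms in all. The level is ωB97M-V/def2-TZVP//B3LYP-D3(BJ)/def2-SVP in the gas phase, the energies are electronic, and a barrier counts from the minimum at the reactant end of the path. The card's median barrier is 19.2 kcal/mol, and eight of ten of its barriers lie between 16.9 kcal/mol and 21.3 kcal/mol. The card's test on itself: each member is left out in turn and given the median of the others; the mean absolute error is 1.9 kcal/mol, and 68% of the estimates lie within two kcal/mol. Without this reaction in the count the card's median, its estimate, is 19.3 kcal/mol. 19.0 kcal/mol is the barrier from this reaction's own calculation. That lies inside the span of the card's middle eight tenths. At 0.3 kcal/mol too high, the estimate's miss is smaller than the card's mean error of 1.9 kcal/mol. At the saddle point, in eight of ten of the card's reactions C10-C11 measures between 1.67 Å and 1.81 Å; the card's estimate is 1.73 Å, the calculated length 1.74 Å; in eight of ten of the card's reactions C2-O7 measures between 1.88 Å and 1.96 Å; the card's estimate is 1.93 Å, the calculated length 1.90 Å.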